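Look at the step as drawn on the board: `N[O:1][CH2:7][C@H:2](N)[CH3:5]>>N[O:1][C@H:2](N)[CH2:7][CH3:5]`. At first sight the forecaster pictured a single concerted exchange in which C5 and O1 would each span C2 and C7 at once. Read the drawing with me to see what that involves. On the left, C2 carries an amino group and the methyl carbon C5, and it is joined to the methylene carbon C7. C7 carries O1, and O1 carries a second amino group. On the right, C2 carries the amino group and O1, while C7 carries C5 as part of an ethyl group. Notice that C2 and C7 stay joined on both sides of the arrow, and that neither side shows a ring or a formal charge. What must change? C7-C5 forms and C2-O1 forms, while C2-C5 breaks and C7-O1 breaks. That makes four bonds: two form and two break.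

What did the forecaster make of this? It reasoned that nothing would leave and no ions would form. The forecaster argued that no new pi system would appear either. It thought the whole event would have to be paid for out of partly broken sigma bonds. The forecaster reasoned that the link between C2 and C7 would gain some double-bond character as the two groups loosened.

Could the substituents help? The amino group on C2 should donate into the electron-poor centre expected there as C5 departs. The forecaster judged that help to be weak. The methyl group was thought to be a poor migrator for want of a lone pair or pi system. The forecaster argued that the pairing of the amino group and the oxygen on C2 would lend the product some stability. It reasoned that this pairing would pull the transition state strongly toward neither end. From this the forecaster expected a symmetric-looking, central transition state. C5 should stand equally far from C2 and C7, with O1 bridging in the same way. The forecaster inferred the barrier from those two partly broken sigma bonds and the weak donor help.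

Hold those pictures in mind while we open the calculation. A word on the energies: unless something else is named, an energy here is an electronic energy at ωB97M-V/def2-TZVP on geometries from B3LYP-D3(BJ)/def2-SVP in the gas phase, and a barrier is counted from the minimum at the reactant end of the path. How do the two ends of the step compare? The calculation arrives at a reaction energy in electronic energy between the minima at the two ends of the path at ωB97M-V/def2-TZVP//B3LYP-D3(BJ)/def2-SVP in the gas phase that comes to -7.7 kcal/mol. And how high is the climb? With the saddle point and the minima on both sides kept as optimised at B3LYP-D3(BJ)/def2-SVP, the barrier in electronic energy above the minimum at the reactant end of the path in the gas phase comes to 82.6 kcal/mol at B3LYP-D3(BJ)/def2-SVP, 88.6 kcal/mol at M06-2X/def2-TZVP and 87.7 kcal/mol at ωB97M-V/def2-TZVP. The blind forecast of 62.0 kcal/mol for the barrier in electronic energy above the minimum at the reactant end of the path at ωB97M-V/def2-TZVP//B3LYP-D3(BJ)/def2-SVP in the gas phase came out 25.7 kcal/mol too low.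

Turn now to the geometry. The reacting atoms form a ring of four atoms at the saddle point. Take C7-C5, a bond that forms here. The optimised structures have C7-C5 at 1.53 Å at the product end of the path and C7-C5 at 2.06 Å at the transition state. The forecast of 2.05 Å for C7-C5 came out 0.01 Å too short, which counts as a hit. What of C2-C5, a bond that breaks? The computed path has C2-C5 at 1.53 Å at the reactant end of the path and C2-C5 at 2.23 Å at the transition state. The forecast of 2.05 Å for C2-C5 came out 0.18 Å too short. The oxygen has two bonds in play as well. The geometries give C7-O1 at 1.42 Å at the reactant end of the path and C7-O1 at 2.01 Å at the transition state. For the bond from O1 to C2, you read C2-O1 at 2.48 Å and C2-O1 at 1.45 Å at the product end of the path. The guess that O1 would bridge C2 and C7 evenly does not hold: at the transition state it stands closer to C7.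

Now a second measure for the same atoms: the bond orders are of Wiberg's kind, in the IAO basis and the charges are IAO charges, at B3LYP-D3(BJ)/def2-SVP. Start with the charges on the two atoms that move. O1 has a charge of -0.33 e on O1 at the reactant end of the path and a charge of -0.59 e on O1 at the transition state. C5 has a charge of -0.38 e on C5 at the reactant end of the path and a charge of -0.50 e on C5 at the transition state. Then come the bonds themselves. Around C5 the calculation has a C7-C5 bond order of 0.43 and a C2-C5 bond order of 0.27. Around O1 it has a C7-O1 bond order of 0.32 and a C2-O1 bond order of 0.07. How far has each bond come? C2-C5 has covered 73% of the way to its product bond order, and C7-O1 has covered 68% of the way to its product bond order. C7-C5 has covered 42% of the way to its product bond order, and C2-O1 has covered 5% of the way to its product bond order. As for the sequence, along the path C2-C5 changes before C2-O1, and along the path C2-O1 lags behind C7-C5. The four forming and breaking bonds have made 47% of their change in bond order on average at the transition state. The blind forecast that the transition state would be central holds: the saddle point is central.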